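At the reactant end of the path stands `C[C:7](=O)[O:5][C@H:6](C)[O:1]O`, with every bond as drawn. The carbon C6 carries a methyl group, a hydrogen and two oxygens. One of them, O5, links C6 to the acetyl carbon C7. The other, O1, belongs to the hydroperoxy group and bears a hydroxyl oxygen of its own.

The products are `C[CH:6]=[O:5]` and `C[C:7](=O)[O:1]O`. Reading one side against the other gives the list of changes. C7-O1 forms. C7-O5 breaks. C6-O1 breaks. C6-O5 rises to a double bond, which makes the aldehyde. In effect the acetyl group passes from O5 to O1, and the four atoms C7, O5, C6 and O1 are the whole of the reacting set; at the transition state they form a ring of four atoms.

Several things are open. Where do the atoms stand at a point near the start of the stretch in which the bonds change? Where on that stretch does the transition state lie, and how high is it? Does the path have one stage or several? Which of the two bonds at C7 has come further at the top?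

Two conventions come before any number. On the bonds, the bond orders are of Wiberg's kind, in the IAO basis. On the energies, the level is B3LYP-D3(BJ)/def2-SVP in the gas phase and the energies are given in electronic energy, unless something else is named; a barrier is counted from the minimum at the reactant end of the path.

What to look at in the molecule is the gap between C7 and O1, set against the two bonds that are to go. In the calculation, at 25% of the stretch of the path in which the bonds change the electronic energy at B3LYP-D3(BJ)/def2-SVP in the gas phase is 18.1 kcal/mol above the minimum at the reactant end of the path, with C7-O1 at 2.28 Å (bond order 0.04), C7-O5 at 1.39 Å (0.96), C6-O1 at 1.44 Å (0.93).

Next comes the question of the top of the path. The transition state comes at 67% of the stretch of the path in which the bonds change. As to its character, judged by how far the bond changes have come, the transition state is central.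

How high is that top? The computed path has a barrier in electronic energy above the minimum at the reactant end of the path at B3LYP-D3(BJ)/def2-SVP in the gas phase that comes to 50.9 kcal/mol. Single-point energies on the same geometries yield a barrier in electronic energy above the minimum at the reactant end of the path at ωB97M-V/def2-TZVP//B3LYP-D3(BJ)/def2-SVP in the gas phase that comes to 51.7 kcal/mol.

The acetyl carbon C7 is held by two oxygens of the ring at this place. How do its two bonds compare there? At the transition state, C7-O5 is further along than C7-O1.

Is there a resting place anywhere between the two ends? The path runs in one stage.

What remains is the far side of the top, where the same three distances are worth reading again with the two fragments in mind. Beyond the transition state, at 76% of the stretch of the path in which the bonds change the electronic energy at B3LYP-D3(BJ)/def2-SVP in the gas phase is 47.6 kcal/mol above the minimum at the reactant end of the path, with C7-O1 at 1.62 Å (bond order 0.68), C7-O5 at 1.98 Å (0.23), C6-O1 at 1.97 Å (0.25).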